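In `c1csc([C:3]#[N+:6][O-:4])c1.C1CC1[C:5]#[CH:8]>>c1csc(-[c:3]2[n:6][o:4][cH:8][c:5]2C2CC2)c1` two bonds have to be made, C3-C5 and O4-C8, and the drawing breaks none outright. What else does that drawing commit us to? C3 carries the sulfur-containing ring and is bonded to N6, and N6 is bonded to O4. N6 bears a formal positive charge and O4 a formal negative one on the left, and both charges are gone on the right. C5 carries the cyclopropyl group, and C8 is the alkyne carbon that keeps its hydrogen. C3-N6 and C5-C8 are drawn as triple bonds on the left and as ring bonds on the right. The product holds a new five-membered ring.

The step drawn here, read from left to right, is a 1,3-dipolar cycloaddition of a nitrile oxide to an alkyne.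

What has to be known about the path from left to right? How high does the saddle point stand? Is that height one number, or does it depend on how it is quoted? And where does the path end?

A height means nothing until its terms are fixed. In what comes next, unless something else is named, an energy here is an electronic energy at ωB97M-V/def2-TZVP on geometries from B3LYP-D3(BJ)/def2-SVP in the gas phase and a barrier is counted from the separated molecules. The climb to the saddle point comes out as a barrier of 15.0 kcal/mol above the separated molecules, in electronic energy at ωB97M-V/def2-TZVP//B3LYP-D3(BJ)/def2-SVP in the gas phase.

A sceptic stops here. The saddle point is one structure, but does the electronic method alter what gets quoted for it? To find out, keep every geometry and change only the level of the energy. The barrier in electronic energy above the separated molecules in the gas phase, always with the saddle point and the minima on both sides as optimised at B3LYP-D3(BJ)/def2-SVP, comes to 11.1 kcal/mol at B3LYP-D3(BJ)/def2-SVP, 13.7 kcal/mol at B3LYP-D3(BJ)/def2-TZVP, 15.1 kcal/mol at M06-2X/6-31G(d), 19.0 kcal/mol at M06-2X/def2-TZVP and 15.0 kcal/mol at ωB97M-V/def2-TZVP.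

Those figures stand side by side. The next thing to ask is how far each one lies from the figure of the level that produced the geometries. Start at the second entry in the row: with B3LYP-D3(BJ)/def2-SVP as the reference, B3LYP-D3(BJ)/def2-TZVP//B3LYP-D3(BJ)/def2-SVP gives a barrier, counted from the separated molecules, that is 2.6 kcal/mol higher, in electronic energy in the gas phase. The third entry brings its own shift: with B3LYP-D3(BJ)/def2-SVP as the reference, M06-2X/6-31G(d)//B3LYP-D3(BJ)/def2-SVP gives a barrier, counted from the separated molecules, that is 4.0 kcal/mol higher, in electronic energy in the gas phase. And for the fourth entry, with B3LYP-D3(BJ)/def2-SVP as the reference, M06-2X/def2-TZVP//B3LYP-D3(BJ)/def2-SVP gives a barrier, counted from the separated molecules, that is 7.9 kcal/mol higher, in electronic energy in the gas phase.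

One question remains open: where does the step lead once the saddle point is passed? The step has a reaction energy of -78.1 kcal/mol between the minima at the two ends of the path, in electronic energy at ωB97M-V/def2-TZVP//B3LYP-D3(BJ)/def2-SVP in the gas phase. It also has a reaction energy of -72.7 kcal/mol between the minima at the two ends of the path, in electronic energy at B3LYP-D3(BJ)/def2-SVP in the gas phase.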